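What stands on the reacting atoms, as drawn? The starting ether is `C/[CH:4]=[CH:8]/[CH2:3][O:5]/[CH:6]=[CH:1]/c1cccc(F)c1`. C4 carries a methyl group and is double-bonded to C8. C8 is joined to C3, a methylene carbon, and C3 is joined to O5. On the other side of O5, C6 is double-bonded to C1, and C1 carries a phenyl ring with one fluorine on it.

What must happen to these atoms? The step as drawn is `C/[CH:4]=[CH:8]/[CH2:3][O:5]/[CH:6]=[CH:1]/c1cccc(F)c1>>C[C@@H:4]([CH:8]=[CH2:3])[C@H:1](c1cccc(F)c1)[CH:6]=[O:5]`. Reading the two sides against each other, C1-C4 forms and O5-C3 breaks. C6-O5 rises to a double bond and C3-C8 rises to a double bond, while C1-C6 drops to a single bond and C8-C4 drops to a single bond. The product carries an aldehyde group on C1 and a vinyl group on C4. As drawn, from left to right, this step is a Claisen-type [3,3]-sigmatropic rearrangement of an allyl vinyl or allyl aryl ether, sulfide or amine.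

A name is no energy, and the drawing leaves three things open. How high is the saddle point above the reactant? What is the energy of the whole step? And how far does each answer depend on the level chosen?

Where do the structures come from? The saddle point and the minima on both sides were optimised at B3LYP-D3(BJ)/def2-SVP, and at the saddle point the reacting atoms form a ring of six atoms in a boat shape. Every other level named from here on is a single point on those same geometries.

Here the level is B3LYP-D3(BJ)/def2-SVP in the gas phase, energies are told in electronic energy and a barrier is measured from the reactant at its lowest located minimum, save where something else is named. For the climb to the saddle point, the calculation finds a barrier of 27.0 kcal/mol above the reactant at its lowest located minimum, in electronic energy at B3LYP-D3(BJ)/def2-SVP in the gas phase. From end to end, the step has a reaction energy that comes to -10.4 kcal/mol between the reactant and the product, each at its lowest located minimum, in electronic energy at B3LYP-D3(BJ)/def2-SVP in the gas phase.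

What does a different level make of these structures? One single point brings a barrier of 29.6 kcal/mol above the reactant at its lowest located minimum, in electronic energy at PBE0-D3(BJ)/def2-TZVP//B3LYP-D3(BJ)/def2-SVP in the gas phase. For the whole step it brings a reaction energy that comes to -10.5 kcal/mol between the reactant and the product, each at its lowest located minimum, in electronic energy at PBE0-D3(BJ)/def2-TZVP//B3LYP-D3(BJ)/def2-SVP in the gas phase. What separates this barrier from the one at the geometry's own level? In electronic energy in the gas phase, the change from B3LYP-D3(BJ)/def2-SVP to PBE0-D3(BJ)/def2-TZVP//B3LYP-D3(BJ)/def2-SVP raises the barrier, counted from the reactant at its lowest located minimum, by 2.6 kcal/mol.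

One level is too few to answer the third question, so the next one comes in. Here the computed climb is a barrier of 36.3 kcal/mol above the reactant at its lowest located minimum, in electronic energy at M06-2X/6-31G(d)//B3LYP-D3(BJ)/def2-SVP in the gas phase. The step as a whole comes out with a reaction energy that comes to -11.3 kcal/mol between the reactant and the product, each at its lowest located minimum, in electronic energy at M06-2X/6-31G(d)//B3LYP-D3(BJ)/def2-SVP in the gas phase. And the distance from the starting level? In electronic energy in the gas phase, the change from B3LYP-D3(BJ)/def2-SVP to M06-2X/6-31G(d)//B3LYP-D3(BJ)/def2-SVP raises the barrier, counted from the reactant at its lowest located minimum, by 9.3 kcal/mol.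

One more level remains to be asked. On the same structures, the calculation has a barrier of 31.5 kcal/mol above the reactant at its lowest located minimum, in electronic energy at ωB97X-D/6-311+G(d,p)//B3LYP-D3(BJ)/def2-SVP in the gas phase. The whole step stands at a reaction energy that comes to -15.1 kcal/mol between the reactant and the product, each at its lowest located minimum, in electronic energy at ωB97X-D/6-311+G(d,p)//B3LYP-D3(BJ)/def2-SVP in the gas phase. The last thing to know is the shift for this barrier: in electronic energy in the gas phase, the change from B3LYP-D3(BJ)/def2-SVP to ωB97X-D/6-311+G(d,p)//B3LYP-D3(BJ)/def2-SVP raises the barrier, counted from the reactant at its lowest located minimum, by 4.5 kcal/mol.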